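`Fc1c(F)c(F)c([C:3]#[N+:7][S-:8])c(F)c1F.C[C:9]#[C:5]CO>>C[c:9]1[s:8][n:7][c:3](-c2c(F)c(F)c(F)c(F)c2F)[c:5]1CO`

`Fc1c(F)c(F)c([C:3]#[N+:7][S-:8])c(F)c1F.C[C:9]#[C:5]Br>>C[c:9]1[s:8][n:7][c:3](-c2c(F)c(F)c(F)c(F)c2F)[c:5]1Br`

The two reactions drawn here belong to one class: read from left to right, each is a 1,3-dipolar cycloaddition of a nitrile sulfide to an alkyne.

One thing differs between the two structures: the group on C5. The hydroxymethyl member has a methylene carbon bearing a hydroxyl there; the bromo member has a bromine atom bonded straight to C5. Everything else is shared.

The nitrile sulfide is the same molecule in both members: a chain C3, N7, S8, drawn with a triple bond between C3 and N7, a positive charge on N7 and a negative charge on S8. C3 also holds a pentafluorophenyl ring, a benzene ring with five fluorines. The partner is an internal alkyne, with C5 triple-bonded to C9 and a methyl group on C9.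

In both members two bonds form, C3-C5 and S8-C9, and no bond is drawn as breaking outright. C3-N7 is a triple bond in the reactant and a ring bond in the product, and the same goes for C5-C9. So the carbon end of the nitrile sulfide joins the alkyne carbon that holds the changed group, and the sulfur end joins the carbon with the methyl. The changed group therefore sits directly on a reacting atom, at one end of a new bond.

Each product is an isothiazole, a five-membered ring with sulfur and nitrogen bonded to each other. Going round the ring, the atoms run S8, N7, C3, C5, C9, with the pentafluorophenyl ring still on C3.

Each structure is the one optimised in the gas phase, and the solvent model is laid on it by a single point; gaps of 1.0 kcal/mol or less are left uncalled; the barriers are told in electronic energy, all of them at B3LYP-D3(BJ)/def2-SVP; the two barriers have one kind of zero: the separated molecules. The hydroxymethyl member's barrier stands at 5.0 kcal/mol and the bromo member's at 7.6 kcal/mol in the gas phase; between the two lies a gap of 2.6 kcal/mol, the hydroxymethyl member being the lower. For the hydroxymethyl member the barrier in a conductor-like polarizable continuum model of toluene is 6.7 kcal/mol, for the bromo member it is 8.7 kcal/mol; between the two lies a gap of 2.0 kcal/mol, the hydroxymethyl member being the lower. Between the gas phase and the conductor-like model of toluene the two barriers move by +1.7 kcal/mol (the hydroxymethyl member) and +1.1 kcal/mol (the bromo member); the bromo member's barrier less the hydroxymethyl member's makes a gap of +2.6 kcal/mol before the change and of +2.0 kcal/mol after, a move of 0.6 kcal/mol. Taking the counted pairs of the class together, 312 pairs of 247 reactions, by size, the median move is 1.2 kcal/mol for a barrier and 0.1 kcal/mol for a gap, and eight gaps of ten move by 0.3 kcal/mol or less; the order that is called in the gas phase, in 99 pairs, stands in the conductor-like model of toluene in 91, is turned round in none and is too close to call in 8; the count holds this pair too. When a further pair of the class is taken up, carry the gap over from the gas phase to the conductor-like model of toluene unchanged and allow 0.3 kcal/mol, which covers eight cases of ten; a single barrier is another matter: its median move, 1.2 kcal/mol, is at least twice the gap's, 0.1 kcal/mol; these numbers leave aside how near the continuum model comes to the truth. Here the gap moves by 0.6 kcal/mol and so lies beyond the 0.3 kcal/mol that eight of ten keep; the hydroxymethyl member has the lower barrier in the gas phase and in the conductor-like model of toluene alike: the order holds.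

How often such an estimate holds was counted on some computed cases of the class; for further cases it may hold less often.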